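Start with the drawing and look at which groups sit on the reacting atoms: `CC(C)(C)O[C:7]([O:1][CH2:6][C:4]#[CH:3])=[CH2:8]>>CC(C)(C)O[C:7](=[O:1])[CH2:8][CH:3]=[C:4]=[CH2:6]`. In the reactant, C7 carries the tert-butoxy group and O1, and a double bond joins it to the methylene end C8. O1 leads on to the methylene carbon C6, which is joined to the alkyne carbons C4 and C3. C3 is the terminal carbon and bears one hydrogen.

What has to change? C8-C3 forms and O1-C6 breaks. C7-O1 rises to a double bond, C8-C7 drops to a single bond, C4-C3 drops from a triple to a double bond and C6-C4 gains double-bond character. At the transition state the reacting atoms form a ring of six atoms: C8, C7, O1, C6, C4 and C3. The step drawn here, read from left to right, is a propargyl Claisen-type [3,3]-sigmatropic rearrangement to an allene.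

What would you expect from the structures alone? The forecaster reasoned that the carbonyl formed at C7 would be stronger than the carbon-carbon double bond it would replace. It thought that the allene would be less favourable than an alkene and that this would trim the gain. The forecaster concluded that the step should run downhill. On the barrier, the forecaster argued that the tert-butoxy group on C7 would lower the climb by raising the energy of the reactant. It expected a penalty because the linear alkyne would have to bend toward the allene geometry. It concluded that the barrier should lie a little below that of the unsubstituted allyl parent.

So how high is the climb? Barriers are counted from the reactant at its lowest located minimum; unless something else is named they are given in electronic energy, in the gas phase, at ωB97M-V/def2-TZVP//B3LYP-D3(BJ)/def2-SVP. Start with the bare electronic energy, where the calculation gives a 25.6 kcal/mol barrier in electronic energy above the reactant at its lowest located minimum at ωB97M-V/def2-TZVP//B3LYP-D3(BJ)/def2-SVP in the gas phase. The blind forecast of 27.0 kcal/mol for the barrier in electronic energy above the reactant at its lowest located minimum at ωB97M-V/def2-TZVP//B3LYP-D3(BJ)/def2-SVP in the gas phase was 1.4 kcal/mol too high, which counts as a hit.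

Now walk through the other kinds of energy. Zero-point energy is the vibrational energy that a molecule keeps even at the bottom of its potential well. Counting it, you arrive at a 24.4 kcal/mol barrier in electronic energy with zero-point energy above the reactant at its lowest located minimum at ωB97M-V/def2-TZVP//B3LYP-D3(BJ)/def2-SVP in the gas phase. Going from electronic energy to electronic energy with zero-point energy at B3LYP-D3(BJ)/def2-SVP in the gas phase lowers the barrier, counted from the reactant at its lowest located minimum, by 1.2 kcal/mol.

What about enthalpy? Here you find a 24.0 kcal/mol barrier in enthalpy above the reactant at its lowest located minimum at ωB97M-V/def2-TZVP//B3LYP-D3(BJ)/def2-SVP in the gas phase. Going from electronic energy to enthalpy at B3LYP-D3(BJ)/def2-SVP in the gas phase lowers the barrier, counted from the reactant at its lowest located minimum, by 1.6 kcal/mol.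

And free energy? The step shows a 25.4 kcal/mol barrier in free energy (harmonic, 1 atm) above the reactant at its lowest located minimum at ωB97M-V/def2-TZVP//B3LYP-D3(BJ)/def2-SVP in the gas phase. Going from electronic energy to free energy (harmonic, 1 atm) at B3LYP-D3(BJ)/def2-SVP in the gas phase moves the barrier, counted from the reactant at its lowest located minimum, by 0.2 kcal/mol, which counts as about the same. Handling the low modes after Grimme yields a 25.1 kcal/mol barrier in free energy (low modes after Grimme, 1 atm) above the reactant at its lowest located minimum at ωB97M-V/def2-TZVP//B3LYP-D3(BJ)/def2-SVP in the gas phase. Going from electronic energy to free energy (low modes after Grimme, 1 atm) at B3LYP-D3(BJ)/def2-SVP in the gas phase moves the barrier, counted from the reactant at its lowest located minimum, by 0.5 kcal/mol, which counts as about the same. Move the standard state, and the two treatments give a 25.4 kcal/mol barrier in free energy (harmonic, 1 M) above the reactant at its lowest located minimum at ωB97M-V/def2-TZVP//B3LYP-D3(BJ)/def2-SVP in the gas phase and a 25.1 kcal/mol barrier in free energy (low modes after Grimme, 1 M) above the reactant at its lowest located minimum at ωB97M-V/def2-TZVP//B3LYP-D3(BJ)/def2-SVP in the gas phase.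

Where does the step lead? The path has a reaction energy of -42.1 kcal/mol in electronic energy between the minima at the two ends of the path at ωB97M-V/def2-TZVP//B3LYP-D3(BJ)/def2-SVP in the gas phase. It also shows a reaction energy of -44.1 kcal/mol in electronic energy between the minima at the two ends of the path at B3LYP-D3(BJ)/def2-SVP in the gas phase. The step further has a reaction energy of -41.1 kcal/mol in electronic energy between the separate, relaxed molecules of the two sides at ωB97M-V/def2-TZVP//B3LYP-D3(BJ)/def2-SVP in the gas phase. The blind forecast of -21.0 kcal/mol for the reaction energy in electronic energy between the separate, relaxed molecules of the two sides at ωB97M-V/def2-TZVP//B3LYP-D3(BJ)/def2-SVP in the gas phase was 20.1 kcal/mol too high.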